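`CO[B:3](OC)[C@@H:1]1[CH:2]=[CH:5][CH:7]=[C:8]1C>>CO[B:3](OC)[C@:8]1(C)[CH:1]=[CH:2][CH:5]=[CH:7]1`

`CO[B:3](OC)[C@H:1]1[CH:2]=[CH:5][CH:7]=[C:8]1c1ccncc1>>CO[B:3](OC)[C@@:8]1(c2ccncc2)[CH:1]=[CH:2][CH:5]=[CH:7]1`

Each of the two reactions drawn here, read from left to right, is a [1,5]-sigmatropic shift of a boryl group around a cyclopentadiene ring.

Both reactions share a dimethoxyboryl group and a cyclopentadiene ring. The ring has five carbon atoms. In each reactant the boron atom B3 is attached to C1, a saturated ring carbon that also carries a hydrogen atom. From C1 the ring runs through C2, C5 and C7 to C8, which closes it back onto C1. For the methyl member and the 4-pyridyl member alike, the B3-C8 bond forms and the B3-C1 bond breaks in the same step, and the boryl group ends up on the ring carbon next to its starting point. The drawn double bonds change places: C1-C2 rises to a double bond, C7-C5 rises to a double bond, C8-C7 drops to a single bond and C5-C2 drops to a single bond. The one group that differs is the substituent on C8: a methyl group in the methyl member, and a pyridine ring joined through the carbon opposite its nitrogen in the 4-pyridyl member. This group stands directly on a reacting atom, the carbon that receives the boron. Each product is a cyclopentadiene with C8 as its saturated ring carbon, bearing both the dimethoxyboryl group and the substituent, while C1 now carries only its hydrogen atom and is doubly bonded to C2.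

For either member a barrier is the height above the reactant at its lowest located minimum; gaps of 1.0 kcal/mol or less are left uncalled; every barrier below is an electronic energy at B3LYP-D3(BJ)/def2-SVP; one set of geometries, from the gas phase, serves both media.

The methyl member comes to a barrier of 21.0 kcal/mol in the gas phase, the 4-pyridyl member to one of 21.9 kcal/mol: the two lie 0.9 kcal/mol apart, too close to call.

For the methyl member the barrier in a conductor-like polarizable continuum model of acetonitrile is 19.6 kcal/mol, for the 4-pyridyl member it is 21.1 kcal/mol; the gap is 1.5 kcal/mol, and the lower barrier is the methyl member's.

From the gas phase to the conductor-like model of acetonitrile the methyl member's barrier moves by -1.4 kcal/mol and the 4-pyridyl member's by -0.8 kcal/mol; the 4-pyridyl member's barrier less the methyl member's makes a gap of +0.9 kcal/mol before the change and of +1.5 kcal/mol after, a move of 0.6 kcal/mol.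

For the 71 pairs counted in this class, which 53 reactions make up, the median size of a barrier's move is 0.1 kcal/mol, that of a gap's move 0.2 kcal/mol; 0.9 kcal/mol or less holds for eight of ten gaps; where the gap is called in the gas phase, in 45 pairs, the order holds in the conductor-like model of acetonitrile in 30, turns in none and is too close to call in 15; this pair is among those counted.

If a further pair of this class is in question, what the gap is in the gas phase serves as the estimate in the conductor-like model of acetonitrile, and 0.9 kcal/mol is what eight of ten keep within; against a gap's 0.2 kcal/mol, a barrier's own median move is 0.1 kcal/mol: no more; how true the continuum model is lies outside these numbers.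

This pair's gap moves by 0.6 kcal/mol, within the 0.9 kcal/mol that eight of ten keep; the order of the two is too close to call in the gas phase and called in the conductor-like model of acetonitrile, with the methyl member the lower.

How often such an estimate holds was counted on some computed cases of the class; for further cases it may hold less often.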